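Notes on one hydrogen shift, for later. The drawn reaction: `C[N:8](C)[C:4][CH2:2]C(F)(F)F>>C[N:8](C)/[CH:4]=[CH:2]\C(F)(F)F`. C4 is the carbene carbon, bonded to C2 and to N8, and N8 bears two methyl groups. Next door, C2 holds H2, a second hydrogen and the trifluoromethyl group. As drawn, from left to right, this step is a 1,2-shift of hydrogen in a singlet carbene.

Reading the two sides against each other: H2-C4 forms and H2-C2 breaks. In the same step, C2-C4 rises to a double bond. That leaves several open questions. Where does H2 sit between the two carbons at the transition state? What happens at N8-C4, the link to the amino group? Does H2 change its charge on the way across? How high is the climb, and where does the step end?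

Take the hydrogen's two bonds at the ends of the path: the calculation has H2-C2 measuring 1.10 Å at the reactant end of the path and H2-C4 measuring 1.09 Å at the product end of the path. And at the saddle point, with a single imaginary frequency of 1518i cm-1? H2-C4 at the transition state, 1.31 Å, and H2-C2, 1.32 Å, are about the same.

Now the electronic side: bond orders are Wiberg bond orders in the IAO basis and charges are IAO charges, at B3LYP-D3(BJ)/def2-SVP. How far has each bond changed? The optimised structure has H2-C4 with a bond order of 0.44 at the transition state and H2-C2 with a bond order of 0.46. H2-C4 stands at 46% of its change in bond order, and H2-C2 stands at 50% of its change in bond order. The transition state is central, and the path has a single stage.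

What about the heavy-atom framework? The same structure carries C2-C4 with a bond order of 1.38 at the transition state and N8-C4 with a bond order of 1.41.

On to the charge of the migrating atom. The hydrogen goes from a charge of 0.18 e on H2 at the reactant end of the path to a charge of 0.25 e on H2 at the transition state. The receiving carbon goes from a charge of -0.20 e on C4 at the reactant end of the path to a charge of -0.21 e on C4 at the transition state.

Energies come last, and the convention needs noting: barriers are counted from the reactant at its lowest located minimum; unless something else is named they are given in electronic energy, in the gas phase, at ωB97M-V/def2-TZVP//B3LYP-D3(BJ)/def2-SVP. How high is the climb? The calculation gives a barrier in electronic energy above the reactant at its lowest located minimum at ωB97M-V/def2-TZVP//B3LYP-D3(BJ)/def2-SVP in the gas phase that comes to 35.4 kcal/mol. And where does the step end? It closes with a reaction energy in electronic energy between the separate, relaxed molecules of the two sides at ωB97M-V/def2-TZVP//B3LYP-D3(BJ)/def2-SVP in the gas phase that comes to -29.8 kcal/mol.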